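Look first at what sits on the reacting atoms in `[CH4:8].CC(C)[N:9](C)[C:2]#N>>CC(C)[NH:9]C.N#[C:2][CH3:8]`. N9 carries a methyl group and an isopropyl group, and its third bond goes to C2, the carbon of the cyano group. C8 is the carbon of methane, and H8 is one of its four hydrogens. So you have two bonds to make, C2-C8 and N9-H8, and two to break, C8-H8 and C2-N9, and the reacting atoms form a ring of four atoms at the transition state.

What would you expect from these structures alone? The forecaster reasoned that the lone pair on N9 could start to take up H8 while C2-N9 stayed largely intact. The forecaster pictured C2 as an electrophilic carbon that could begin to bind C8 as C8 lost H8. It reasoned that H8 leaving C8 would be the earliest large change and that the cleavage of C2-N9 would lag behind. The forecaster expected C2-N9 to finish breaking only as C2-C8 tightened, and it concluded that the path would run in two stages. The forecaster judged the exchange of bonds to be roughly a wash in energy, and it inferred that the transition state should sit near the middle of the path. It thought that methane's unactivated bond and the four-center arrangement would set the cost, and it guessed a figure for the barrier.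

You need two conventions before you walk the path. The bond orders are of Wiberg's kind, in the IAO basis. Barriers are counted from the complex of the two partners; unless something else is named they are given in electronic energy, in the gas phase, at B3LYP-D3(BJ)/def2-SVP.

Walk the path now and watch C8-H8 and N9-H8. 25% into the stretch of the path in which the bonds change, the electronic energy at B3LYP-D3(BJ)/def2-SVP in the gas phase stands at 74.0 kcal/mol above the complex of the two partners; C2-C8 is 2.20 Å long (bond order 0.15), N9-H8 is 1.39 Å long (0.26), C8-H8 is 1.35 Å long (0.58), C2-N9 is 1.45 Å long (0.98).

Where does the transition state lie? The transition state comes at 31% of the stretch of the path in which the bonds change. The blind forecast that the transition state would be central holds: the four forming and breaking bonds have made 47% of their change in bond order at the transition state, on average: by that measure (under 40% early, over 60% late) it is central; where it lies on the way, in per cent of the stretch, is another measure.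

How high is the climb? The calculation arrives at a barrier in electronic energy above the complex of the two partners at ωB97M-V/def2-TZVP//B3LYP-D3(BJ)/def2-SVP in the gas phase that comes to 86.9 kcal/mol. Beside it stands a barrier in electronic energy above the complex of the two partners at B3LYP-D3(BJ)/def2-SVP in the gas phase that comes to 85.1 kcal/mol. The blind forecast of 85.0 kcal/mol for the barrier in electronic energy above the complex of the two partners at B3LYP-D3(BJ)/def2-SVP in the gas phase lies 0.1 kcal/mol under the calculated value and counts as a hit.

Next, keep your eye on C2-C8 and C2-N9. 49% into the stretch of the path in which the bonds change, the electronic energy at B3LYP-D3(BJ)/def2-SVP in the gas phase stands at 69.6 kcal/mol above the complex of the two partners; C2-C8 is 2.00 Å long (bond order 0.67), N9-H8 is 1.02 Å long (0.84), C8-H8 is 2.06 Å long (0.02), C2-N9 is 1.54 Å long (0.74). Even so, at 49% of that stretch the path is not yet at its end: the energy there lies 73.0 kcal/mol above the minimum at the product end of the path. The step as drawn comes out with a reaction energy of -3.4 kcal/mol in electronic energy between the minima at the two ends of the path at B3LYP-D3(BJ)/def2-SVP in the gas phase.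

Do the bonds change together or one after the other? Along the path C8-H8 and N9-H8 change together. Now take the two bonds that break: C8-H8 reaches half of its change at 26% of the stretch of the path in which the bonds change, and C2-N9 reaches half of its change at 63% of that stretch. Concerning the sequence, the blind forecast that C8-H8 would change before C2-N9 along the path holds: along the path C2-N9 lags behind C8-H8. The forecast that the path would run in two stages does not hold: the path runs in one stage.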